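`COC1C[N:2]([CH3:8])[CH2:7]1`

Two bonds have to break, C8-H8 and C7-H7, and one bond has to form, H7-H8. The reactant `COC1C[N:2]([CH3:8])[CH2:7]1` is a four-membered ring of one nitrogen and three carbons; N2 carries the methyl carbon C8, and C7 is the ring carbon next to N2 that also adjoins the carbon bearing the methoxy group. H8 leaves the methyl group and H7 leaves C7, and the two hydrogens depart joined to each other as `[H][H]`. What remains is `[CH2-:8][N+:2]1=[CH:7][C@H](OC)C1`, drawn with a positive formal charge on N2, a negative formal charge on C8 and a double bond between C7 and N2. The whole change reads `COC1C[N:2]([CH3:8])[CH2:7]1>>CO[C@@H]1C[N+:2]([CH2-:8])=[CH:7]1.[H][H]`. At the saddle point the reacting atoms H8, C8, N2, C7 and H7 form a ring of five atoms. The saddle point and the minima on both sides of it were optimised at B3LYP-D3(BJ)/def2-SVP in the gas phase, and every other level is applied as a single point on these structures.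

How high is the barrier of this step, and by how much does its value differ between the levels? An energy needs a convention: barriers are counted from the minimum at the reactant end of the path; unless something else is named they are given in electronic energy, in the gas phase, at B3LYP-D3(BJ)/def2-SVP. The shifts are told for one level after the other, starting from the level of the geometries. According to the calculation, going from B3LYP-D3(BJ)/def2-SVP to M06-2X/def2-TZVP//B3LYP-D3(BJ)/def2-SVP, in electronic energy in the gas phase, raises the barrier, counted from the minimum at the reactant end of the path, by 7.3 kcal/mol. For the remaining level, going from B3LYP-D3(BJ)/def2-SVP to ωB97M-V/def2-TZVP//B3LYP-D3(BJ)/def2-SVP, in electronic energy in the gas phase, raises the barrier, counted from the minimum at the reactant end of the path, by 7.0 kcal/mol.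

The barriers themselves stand in the same order of levels: with the saddle point and the minima on both sides kept as optimised at B3LYP-D3(BJ)/def2-SVP, the barrier in electronic energy above the minimum at the reactant end of the path in the gas phase comes to 67.9 kcal/mol at B3LYP-D3(BJ)/def2-SVP, 75.1 kcal/mol at M06-2X/def2-TZVP and 74.8 kcal/mol at ωB97M-V/def2-TZVP.

What does the step cost between its two end points? The optimised minima yield a reaction energy in electronic energy between the minima at the two ends of the path at B3LYP-D3(BJ)/def2-SVP in the gas phase that comes to 54.3 kcal/mol. The next level in the order has a reaction energy in electronic energy between the minima at the two ends of the path at M06-2X/def2-TZVP//B3LYP-D3(BJ)/def2-SVP in the gas phase that comes to 57.7 kcal/mol. The third level of the set has a reaction energy in electronic energy between the minima at the two ends of the path at ωB97M-V/def2-TZVP//B3LYP-D3(BJ)/def2-SVP in the gas phase that comes to 60.0 kcal/mol.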